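Start with what stays the same on both sides of this step: an indazole with a methyl group on a ring nitrogen, an indoline, the amide on the indoline nitrogen, the thiazole behind that amide, and the side arm on the thiazole, a methylene leading to an amine and on to a hydroxyethyl end. Here is the molecule: `Cn1n[cH:10][c:9]2c1cc[cH:2][c:5]2-[c:3]1[c:1]2c(cc[cH:6]1)N(C(=O)c1ncc(CNCCO)s1)C[CH2:4]2`

Put your finger on C5-C3, the single bond that links the benzene ring of the indazole to the benzene ring of the indoline. No bond forms or breaks: this is the passage of two linked aromatic rings through a common plane. You will follow the motion through a start, a top and a finish, and every one of those structures has the same origin. The source of both energies and geometries is the neural network potential OrbMol v2. The amide, the thiazole and the side arm all lie at the far end of the indoline, away from the moving bond.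

Which atoms flank that bond? Next to the axis, C1 belongs to a fused ring, C6 bears a hydrogen, C9 belongs to a fused ring and C2 bears a hydrogen Now pick out the hydrogens worth tracking: H10 on the pyrazole carbon bonded to C9, H4 on the ring methylene bonded to C1, H6 on C6 and H2 on C2. The drawing leaves you with open questions about edges, distances and cost, and you can take them in turn.

Which edge meets which on the way through? At the top C9 faces C6 and C2 faces C1 How do the two rings stand along the path? At the outset the angle between the two ring planes is about 55°, at the top 1°, at the finish about 60° The dihedral angle C9-C5-C3-C1 measures -178° at the top What happens at the axis itself? At the outset C5-C3 is 1.48 Å, at the top 1.50 Å, at the finish 1.49 Å The angle C2-C5-C3 goes from 122° through 121° at the top to 122°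

How near do the tracked hydrogens come? At the top, where C9 meets C6, H10···H6 is down to 1.75 Å On the edge where C2 faces C1, the closest contact at the top is H2···H4 at 1.89 Å All of these distances and angles carry the same pedigree. The potential stands in for ωB97M-V/def2-TZVPD.

What does the passage cost? Set your reference first. Numbers mean gas-phase electronic energy, measured from the starting minimum. The climb to the top demands a barrier of 8.9 kcal/mol. The barrier rests on one initial conformer. Do the two ends lie level? The end minus the start comes to 0.3 kcal/mol, and the two count as level The rings also have another way through, with the edges exchanged. The passage with C9 facing C1 was not computed.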